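The forecaster saw the structures, the list of changing bonds, the level and the medium; it saw no number of the calculation. The reaction as drawn is `CC(C)(C)C[CH2:7][OH:9]>>[H]/[O+:9]=[C-:7]/CC(C)(C)C.[H][H]`.

What do the structures say? On the left, C7 carries the hydroxyl oxygen O9, the hydrogens H7a and H7b, and a methylene group that bears a tert-butyl group. On the right, C7 keeps only its bonds to O9 and to that methylene group, with a formal minus charge on C7 and a formal plus charge on O9. The oxygen keeps its own hydrogen. C7-H7a and C7-H7b break, H7a-H7b forms, and C7-O9 rises to a double bond. Two bonds break, one forms, and both departing hydrogens leave from the same carbon.

What was there to foresee? The forecaster reasoned that two strong bonds from carbon to hydrogen were being traded for one bond between the hydrogens and a carbon with two bonds. It expected a barrier of the height typical of hydrogen loss from a saturated carbon. The lone pair on the oxygen should begin to help at the transition state and ease that barrier slightly. Both hydrogens were expected to have moved a long way off the carbon by then. C7-H7b should be well stretched, and H7a-H7b should already be short, only slightly longer than in free dihydrogen. The forecaster concluded that a strongly uphill step would have a late transition state resembling the products.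

How high is the climb? Energies are given in electronic energy at M06-2X/def2-TZVP//B3LYP-D3(BJ)/def2-SVP in the gas phase, unless something else is named, and a barrier is counted from the minimum at the reactant end of the path. For the whole step, the calculation arrives at a reaction energy in electronic energy between the minima at the two ends of the path at M06-2X/def2-TZVP//B3LYP-D3(BJ)/def2-SVP in the gas phase that comes to 71.8 kcal/mol. The climb to the saddle point comes to a 93.1 kcal/mol barrier in electronic energy above the minimum at the reactant end of the path at M06-2X/def2-TZVP//B3LYP-D3(BJ)/def2-SVP in the gas phase. The blind forecast of 85.0 kcal/mol for the barrier in electronic energy above the minimum at the reactant end of the path at M06-2X/def2-TZVP//B3LYP-D3(BJ)/def2-SVP in the gas phase came out 8.1 kcal/mol too low.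

What kind of path is this? The path has a single stage, and its saddle point has a single imaginary frequency of 943i cm-1.

How close are the two hydrogens at that point? The finished hydrogen molecule has H7a-H7b measuring 0.77 Å at the product end of the path. The saddle point holds H7a-H7b measuring 0.96 Å at the transition state. The forecast of 0.98 Å for H7a-H7b came out 0.02 Å too long, which counts as a hit.

What has become of the bonds to carbon? The optimised reactant has C7-H7a measuring 1.11 Å at the reactant end of the path and C7-H7b measuring 1.11 Å. The saddle point shows C7-H7a measuring 1.28 Å at the transition state and C7-H7b measuring 1.90 Å. The forecast of 1.55 Å for C7-H7b came out 0.35 Å too short.

Where does the charge go? Charges are IAO charges and bond orders are Wiberg bond orders in the IAO basis, at B3LYP-D3(BJ)/def2-SVP. The two hydrogens open with H7a with a charge of 0.10 e at the reactant end of the path and H7b with a charge of 0.10 e. The saddle point carries H7a with a charge of 0.12 e at the transition state and H7b with a charge of -0.10 e. For the carbon, the pair of values is C7 with a charge of -0.02 e at the reactant end of the path and C7 with a charge of -0.01 e at the transition state.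

How far along is the reaction at the saddle point? Its bond orders are H7a-H7b with a bond order of 0.40, C7-H7a with a bond order of 0.56 and C7-H7b with a bond order of 0.47. Between carbon and oxygen stands C7-O9 with a bond order of 1.23. H7a-H7b has made 42% of its change in bond order, and C7-H7a has made 42% of its change in bond order. C7-H7b has made 52% of its change in bond order. The three forming and breaking bonds have made 45% of their change in bond order on average, with a synchronicity of 0.93 at the transition state. The blind forecast that the transition state would be late does not hold: this is a central transition state.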